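Question: for the rearrangement `CC[NH:6][N:3]([OH:7])[CH:1]=[CH2:5]>>CC[NH:6][CH:1]([CH3:5])[N:3]=[O:7]`, how high is the barrier, how far have the changing bonds come at the saddle point, and how does a forecast made from the structures alone stand against the calculation?

The forecaster pictured a ring of six reacting atoms in which a hydrogen and a nitrogen change places at once. What can be read off the drawn structures is this. In the reactant `[CH2:5]=[CH:1][N:3]([OH:7])[NH:6]CC` the hydrogen H7 sits on O7, and N3 carries the hydroxyl group, the vinyl group and the ethylamino nitrogen N6. In the product `CC[NH:6][CH:1]([CH3:5])[N:3]=[O:7]` the former H7 sits on C5, and N6 sits on C1. Between the two pictures O7-H7 breaks and N3-N6 breaks, while C5-H7 forms and N6-C1 forms. C1-C5 drops to a single bond, and N3-O7 rises to a double bond, which gives a nitroso group.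

The forecaster reasoned that the bond between the two nitrogens is weak and that the terminal vinyl carbon should accept a proton readily. It reasoned that the product would profit from a strong double bond between nitrogen and oxygen and from a new bond between carbon and nitrogen. The forecaster held that moving a hydrogen and a heavy atom in one six-membered ring should still cost considerable energy, and it guessed the barrier on the pattern of pericyclic steps of that kind. The forecaster expected a central transition state. The bond between the nitrogens was expected to be stretched substantially there, and the bond from oxygen to hydrogen was expected to be only partly broken.

Now the geometry. The calculation gives, for the four bonds that form or break, C5-H7 at 1.89 Å and N6-C1 at 1.58 Å and O7-H7 at 1.03 Å and N3-N6 at 1.58 Å at the transition state. For the electronic side of the same picture a definition is needed: by bond order is meant the Wiberg bond order in the IAO basis, by charge the IAO charge, at B3LYP-D3(BJ)/def2-SVP on the data set's geometries. Among the forming bonds, the bond order of N6-C1 at the transition state, 0.70, is larger than that of C5-H7, 0.16. Among the breaking bonds, the bond order of N3-N6 at the transition state, 0.82, is larger than that of O7-H7, 0.70. The two bonds that change only in order show, in the calculation, a C1-C5 bond order of 1.40 at the transition state and an N3-O7 bond order of 1.13. On how far each forming bond has come: N6-C1 has made 71% of its change in bond order, and C5-H7 has made 16% of its change in bond order. On the breaking bonds: O7-H7 has made 18% of its change in bond order, and N3-N6 has made 23% of its change in bond order. Over the whole set, the four forming and breaking bonds have made 32% of their change in bond order on average. The charges that the calculation gives at the two ends of the vinyl group are a charge of -0.63 e on C5 and a charge of 0.07 e on C1. The hydrogen and its oxygen carry, by the calculation, a charge of 0.30 e on H7 and a charge of -0.41 e on O7.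

Next the energies, and with them their convention: the level is B3LYP-D3/TZVP in the gas phase and the energies are given in electronic energy, unless something else is named; a barrier is counted from the reactant as the data set optimised it on its own. The energies are the RGD1 data set's own, at B3LYP-D3/TZVP; the set assigned the saddle point to this reaction with a trained classifier and reports no path followed from it at a DFT level; bond orders and charges are ours, at B3LYP-D3(BJ)/def2-SVP on the data set's geometries. For the forward direction the calculation gives a barrier of 58.5 kcal/mol in electronic energy at B3LYP-D3/TZVP in the gas phase (above the reactant as the data set optimised it on its own). Between the two sides it gives a reaction energy of -11.1 kcal/mol in electronic energy at B3LYP-D3/TZVP in the gas phase (between the molecules of the two sides, each as the data set optimised it on its own). For the way back it gives a reverse barrier of 69.6 kcal/mol in electronic energy at B3LYP-D3/TZVP in the gas phase (above the product as the data set optimised it on its own).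

The verdicts come item by item. On the height of the barrier: the blind forecast of 35.0 kcal/mol for the barrier in electronic energy at B3LYP-D3/TZVP in the gas phase (above the reactant as the data set optimised it on its own) came out 23.5 kcal/mol too low. On where the saddle point lies between the two sides: the blind forecast that the transition state would be central does not hold: the saddle point is early. On the bond from oxygen to hydrogen: the blind forecast of 1.25 Å for O7-H7 at the transition state came out 0.22 Å too long. On the bond between the two nitrogens: the forecast of 2.00 Å for N3-N6 came out 0.42 Å too long.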